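`O=[C:5]1[CH:4]=[C:2](c2cccnc2)[CH2:7]1`

A pyridine ring sits on C2 and a carbonyl oxygen on C5 in the step `O=[C:5]1[CH:4]=[C:2](c2cccnc2)[CH2:7]1>>O=[C:5]=[CH:4][C:2](c1cccnc1)=[CH2:7]`, while C4 bears one hydrogen and C7 two. As drawn, from left to right, this step is an electrocyclic ring opening of a cyclobutenone to a vinylketene. The reactant `O=[C:5]1[CH:4]=[C:2](c2cccnc2)[CH2:7]1` is a four-membered ring of C5, C4, C2 and C7, with a carbon-carbon double bond between C4 and C2, and with C5 and C7 joined by the single bond opposite it. The pyridine nitrogen lies two ring bonds from the carbon attached to C2. The product `[CH2:7]=[C:2]([CH:4]=[C:5]=O)c1cccnc1` has an open chain of these four carbons. C5-C7 breaks, and the four-membered ring opens at that bond. C5-C4 rises to a double bond, and C5 then carries two double bonds, one to oxygen and one to C4. C4-C2 drops to a single bond. C2-C7 rises to a double bond, and C7 becomes a methylene end of the chain. A solvent model enters by single points alone, on the geometries optimised in the gas phase; all barriers rest on electronic energies from B3LYP-D3(BJ)/def2-SVP; the zero of every barrier is the reactant at its lowest located minimum. For this step a barrier of 25.2 kcal/mol in the gas phase stands beside one of 27.3 kcal/mol in a conductor-like polarizable continuum model of acetonitrile: a change of +2.1 kcal/mol. Across the 919 steps counted in this class, the shift of the barrier has +1.4 kcal/mol as its median and +0.4 kcal/mol to +2.1 kcal/mol as the span of eight in ten; this step, itself counted, lies at the upper edge of that span. For a further step that belongs to this class, the estimate of the barrier in the conductor-like model of acetonitrile is the value in the gas phase plus 1.4 kcal/mol; the margin on that is 1.0 kcal/mol, the farthest that the span runs from its median; the margin takes up the spread of the shift: how near a continuum model comes to a real solvent is another matter; the margin of this class is larger than half of its median shift (1.0 kcal/mol against 1.4 kcal/mol): in eight of ten counted steps the barrier shifts the same way, by +0.4 kcal/mol at one end and +2.1 kcal/mol at the other. Carried out on this step, the rule gives 25.2 kcal/mol plus 1.4 kcal/mol, that is 26.6 kcal/mol, and the calculation in the conductor-like model of acetonitrile has 27.3 kcal/mol, and that leaves 0.7 kcal/mol, inside the margin; with nothing added the gap would be 2.1 kcal/mol.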